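`[CuH:4]<-1<-2(<-[P](C)(c3ccccc3[P]2(C)C)C)<-[CH2:3]=[CH:2]1C[C@H](c1n(C)ccc1)Nc1ccc(cc1)Cl`

On both sides of the step, the phosphorus atoms of the chelate stay on Cu4, and the carbon bearing the secondary amine keeps that nitrogen, its chlorinated aryl group and the aromatic nitrogen ring with its methyl group. The step is drawn as `[CuH:4]<-1<-2(<-[P](C)(c3ccccc3[P]2(C)C)C)<-[CH2:3]=[CH:2]1C[C@H](c1n(C)ccc1)Nc1ccc(cc1)Cl>>[Cu:4]<-1(<-[P](C)(C)c2ccccc2[P]1(C)C)[CH2:3][CH2:2]C[C@@H](Nc1ccc(cc1)Cl)c1n(C)ccc1`. What happens here is the shift of a hydride from copper to the inner carbon of a bound alkene. In the starting complex Cu4 carries bis(dimethylphosphino)benzene. Cu4 also carries H4 and holds the terminal alkene C2-C3 side-on. C3 is the end carbon of that alkene, and C2 is the inner carbon, which bears the methylene group leading to the amine carbon. In the drawing C2-H4 forms while Cu4-H4 and Cu4-C2 break. On the product side, Cu4 sits on C3 as an alkyl copper, and C2 is a saturated carbon. Which alkene carbon receives H4? The drawing set the direction of addition, the calculation did not find it, and the direction with Cu4 on C2 is not told here. Did another part of the molecule compete for the hydride? No other reactive group of the molecule was examined. Which spin state applies? The complex was computed as a singlet throughout. A neural network potential named OrbMol v2 produced coordinates and energies; the potential was trained to reproduce ωB97M-V/def2-TZVPD, and a small network, taught at that level on copper hydride insertions that leave copper on the inner carbon and on like steps at other metals, but on none that leave copper on the end carbon, corrected both geometries and energies. How far has H4 travelled at the saddle point? C2-H4 comes to 1.67 Å in the transition state. Does H4 still hold to the metal there? Cu4-H4 runs from 1.58 Å in the first minimum to 1.61 Å in the transition structure. Does Cu4 loosen its hold on C2 at this stage? In the first minimum Cu4-C2 is 2.15 Å, at the saddle point 2.10 Å. Does the alkene bond respond? C2-C3 is 1.36 Å in the first minimum and 1.42 Å in the transition state. What of the geometry after the saddle point? Bond lengths at the end are not given, as too few were checked. Energies are gas-phase electronic energy, counted from the first minimum. The path from the starting complex crosses a 10.3 kcal/mol barrier. One initial conformer underlies the barrier. The second minimum sits 17.9 kcal/mol below the first. Zero-point energy is not part of the electronic energies, and a hydrogen moves in this step. The remaining steps of the cycle were not computed.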